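The question is how the step `CO[CH2:8][C@@H:6](C)[O:3][C:4](C)=[O:7]>>CO/[CH:8]=[CH:6]/C.C[C:4](=[O:3])[OH:7]` runs along its path and how high its barrier stands.

C8 carries the methoxy group and H8, and it is bonded to C6. C6 carries a methyl group and the ester oxygen O3. O3 is bonded to C4, the carbonyl carbon of the acetyl group, and O7 is the carbonyl oxygen on C4. As drawn, H8-O7 forms, while H8-C8 and C6-O3 break. C8-C6 rises to a double bond, O3-C4 rises to a double bond and C4-O7 drops to a single bond. At the transition state the reacting atoms form a ring of six atoms. As drawn, from left to right, this step is an ester pyrolysis (syn elimination of an acid from a carboxylic or carbonic ester).

From these structures the forecaster reasoned that the lone pair on the methoxy oxygen would stabilise the developing double bond. It expected the methyl group on C6 to stabilise partial positive charge at that carbon. The forecaster concluded that both effects should lower the barrier below that of a plain acetate with neither group. The forecaster expected the break of H8-C8 to run ahead of the formation of H8-O7, since it reasoned that the neighbouring methoxy group would weaken H8-C8. The forecaster judged that an endothermic step should have a late transition state. It pictured one continuous stage with no intermediate.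

Unless something else is named, an energy here is an electronic energy at B3LYP-D3(BJ)/def2-SVP in the gas phase, and a barrier is counted from the minimum at the reactant end of the path. Throughout, the bond orders are of Wiberg's kind, in the IAO basis.

In the calculation, for H8-O7, H8-C8 and C6-O3, at 5% of the stretch of the path in which the bonds change the electronic energy at B3LYP-D3(BJ)/def2-SVP in the gas phase is 17.4 kcal/mol above the minimum at the reactant end of the path, with H8-O7 at 1.90 Å (bond order 0.03), H8-C8 at 1.09 Å (0.89), C6-O3 at 1.64 Å (0.80).

Where does the transition state lie? The transition state lies at 66% of the stretch of the path in which the bonds change. The blind forecast that the transition state would be late does not hold: judged by how far the bond changes have come at the transition state, 52% on average (under 40% early, over 60% late), the transition state is central; the per cent of the stretch says where it lies on the way, which is another measure.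

How high is that point? The height of the transition state comes out as a barrier of 49.4 kcal/mol in electronic energy above the minimum at the reactant end of the path at ωB97M-V/def2-TZVP//B3LYP-D3(BJ)/def2-SVP in the gas phase. The path's own figure is a barrier of 44.7 kcal/mol in electronic energy above the minimum at the reactant end of the path at B3LYP-D3(BJ)/def2-SVP in the gas phase. The blind forecast of 42.0 kcal/mol for the barrier in electronic energy above the minimum at the reactant end of the path at B3LYP-D3(BJ)/def2-SVP in the gas phase lies 2.7 kcal/mol under the calculated value.

Where along the stretch does each of the three bonds reach its midpoint? C6-O3 is half changed at 56% of the stretch of the path in which the bonds change, H8-C8 is half changed at 67% of that stretch, and H8-O7 is half changed at 68% of that stretch. On the sequence of the two bonds to H8, the blind forecast that H8-C8 would change before H8-O7 along the path stays open: the calculation does not settle it. For the profile as a whole, the forecast that the path would run in one stage holds: the path has a single stage.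

Then, for H8-O7, H8-C8 and C6-O3 once more, at 98% of the stretch of the path in which the bonds change the electronic energy at B3LYP-D3(BJ)/def2-SVP in the gas phase is 27.0 kcal/mol above the minimum at the reactant end of the path, with H8-O7 at 0.99 Å (bond order 0.74), H8-C8 at 1.80 Å (0.08), C6-O3 at 2.24 Å (0.06).

At 98% of that stretch the path is not yet at its end: the energy there lies 19.6 kcal/mol above the minimum at the product end of the path. The step has a reaction energy of 7.4 kcal/mol in electronic energy between the minima at the two ends of the path at B3LYP-D3(BJ)/def2-SVP in the gas phase.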